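What changes between the atoms when this nitrone meets this alkyne, and how high is the barrier?

Start with the groups at the reacting atoms, as drawn: `C=CC[N+:5](=[CH2:9])[O-:1].CO[C:6]#[CH:3]>>C=CC[N:5]1[CH2:9][CH:3]=[C:6](OC)[O:1]1`. The step drawn here, read from left to right, is a 1,3-dipolar cycloaddition of a nitrone to an alkyne.

Take the nitrone on the left, `C=CC[N+:5](=[CH2:9])[O-:1]`, and begin at N5. Three groups stand on this atom: an allyl group, the methylene carbon C9, joined by a double bond, and the oxygen O1. N5 bears the formal positive charge and O1 the formal negative charge. C9 has two hydrogens and no other substituent. The allyl group has a carbon-carbon double bond of its own, and none of its atoms is a reacting atom.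

Now the alkyne, `[CH:3]#[C:6]OC`. A triple bond joins C3 and C6. C3 is the terminal carbon and bears one hydrogen. C6 bears a methoxy group, attached through that group's oxygen.

Next, the bonds. Two bonds form: C9-C3 joins the methylene carbon to the terminal alkyne carbon, and O1-C6 joins the nitrone oxygen to the carbon with the methoxy group. In the same step C9-N5 drops to a single bond and C3-C6 drops to a double bond. At the saddle point the reacting atoms form a ring of five atoms.

The product, `C=CC[N:5]1[CH2:9][CH:3]=[C:6](OC)[O:1]1`, has a new ring of five atoms and carries no formal charges. N5 keeps its allyl group, C3 keeps its hydrogen, and C6 holds the methoxy group and O1.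

Gas phase, electronic energies, barriers from the separated molecules; the geometries come from B3LYP-D3(BJ)/def2-SVP. +4.6 kcal/mol: by so much this step's barrier moves from B3LYP-D3(BJ)/def2-SVP, 5.0 kcal/mol, to B3LYP-D3(BJ)/def2-TZVP, 9.6 kcal/mol. Among the 194 steps of its class computed alike the median move is +4.6 kcal/mol; between +3.8 kcal/mol and +5.4 kcal/mol lie eight of ten: this step lies inside that span. What to allow for on a next step of this class computed alike: 0.8 kcal/mol around the barrier at B3LYP-D3(BJ)/def2-SVP with the class's median added, as in eight of ten or more of these steps. Held against this step: the sum, 9.6 kcal/mol, lies 0.0 kcal/mol from the barrier at B3LYP-D3(BJ)/def2-TZVP, 9.6 kcal/mol: inside the allowance.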